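Read from `N#C[C:7]1=[C:2](C#N)[C@H:3]2[CH2:8][CH2:9][C@@H:1]1[CH:6]=[C:5]2c1ccccc1>>N#C[c:7]1[c:2](C#N)[cH:3][c:5](-c2ccccc2)[cH:6][cH:1]1.[CH2:8]=[CH2:9]`, the bonds to be broken are C3-C8 and C1-C9, and every bond to be made is a gain in order between atoms already joined. As drawn, from left to right, this step is a retro-Diels-Alder loss of an alkene from a bicyclooctadiene to an arene.

The reactant has two bridgehead carbons, C1 and C3, each bearing one hydrogen, and three bridges of two carbons run between them. One bridge consists of C7 and C2, joined by a double bond, and each of these two carbons bears a cyano group; C7 is bonded to C1, and C2 to C3. The second bridge consists of C6 and C5, also joined by a double bond. C6 bears one hydrogen and is bonded to C1, while C5 bears the phenyl group and is bonded to C3. The third bridge is saturated: C8 and C9 are two methylene carbons joined by a single bond, with C8 bonded to C3 and C9 bonded to C1. Any two bridges form a six-membered ring with the bridgeheads, so the skeleton holds three such rings, and the ring of C1, C7, C2, C3, C5 and C6 excludes the saturated bridge.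

Both bonds to be broken join a bridgehead to the saturated bridge, so C8 and C9 leave as one molecule, and C9-C8 rises to a double bond. In the six-membered ring, C3-C2, C3-C5, C7-C1 and C1-C6 gain double-bond character, while C2-C7 and C6-C5, drawn as double bonds in the reactant, become bonds of a benzene ring. The products are ethene and that new benzene ring, with cyano groups on the adjacent carbons C7 and C2, the phenyl group on C5, and hydrogens on C1, C3 and C6.

B3LYP-D3(BJ)/def2-SVP for energies, geometries and harmonic frequencies alike, an ideal gas at 298.15 K and 1 atm; in this class one molecule passes through the saddle point, and barriers count from the reactant at its lowest located minimum. From electronic to Gibbs free energy a barrier adds three changes: zero-point energy, thermal enthalpy, and entropy times minus the temperature. In electronic energy 30.8 kcal/mol, in free energy 27.7 kcal/mol: this reaction's correction comes to -3.1 kcal/mol. One molecule keeps its translation and nearly all its rotation: the entropy term alone comes to -0.6 kcal/mol. Four in five of 113 counted reactions of the class show a correction from -3.4 kcal/mol to -2.7 kcal/mol, median -3.0 kcal/mol; here it lies inside that range. What to try on a further reaction of the class: take off 3.0 kcal/mol, allow a margin of 0.4 kcal/mol; at least four cases in five stayed inside that. What the median correction gives here, 27.8 kcal/mol, misses the computed 27.7 kcal/mol by 0.1 kcal/mol: inside the margin.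

How often such an estimate holds was counted on some computed cases of the class; for further cases it may hold less often.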